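Two molecules stand on the left and one on the right, and the groups on and beside the reacting atoms can be read off the drawing: `C1CO[B:6]([CH2:5][C:9]#[CH:7])O1.C1CC1[CH:8]=[O:1]>>C1CO[B:6]([O:1][C@H:8](C2CC2)[CH:7]=[C:9]=[CH2:5])O1`. As drawn, from left to right, this step is a propargylboration of an aldehyde, in which the far end of the triple bond takes the carbonyl carbon over a ring of six.

The boron compound on the left is a propargyl boronic ester of ethylene glycol. Its boron, B6, belongs to a ring of five atoms, two of them oxygens and two of them carbons, and it also carries the methylene carbon C5. C5 is attached to the alkyne carbon C9, and the far alkyne carbon, C7, ends the chain with one hydrogen on it. The other molecule on the left is cyclopropanecarbaldehyde: C8 is its carbonyl carbon, bearing the cyclopropyl ring and one hydrogen, and O1 is its oxygen. On the right stands a single molecule, in which an allene is tied through C8 and O1 to boron. Two bonds are new: C7-C8 links the chain to the former carbonyl carbon, and B6-O1 links that carbon's oxygen to boron. One bond is gone: C5-B6. O1-C8 drops to a single bond. C9-C5 rises to a double bond, and C7-C9 is drawn triple on the left and double on the right. C8 is a stereocentre on the right, drawn with one definite configuration.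

The level is B3LYP-D3(BJ)/def2-SVP in the gas phase, for geometries and harmonic frequencies too; in this class two molecules become one; each reaction energy is the difference between the separate, relaxed molecules of the two sides: what the product side has, less what the reactant side has; each species counts as an ideal gas at 1 atm, 298.15 K. This step's reaction energy is -42.9 kcal/mol in electronic energy and -26.4 kcal/mol in free energy: a correction of +16.5 kcal/mol. Two molecules end as one, so free motion has turned into vibration: the entropy term alone comes to +13.9 kcal/mol; the rest of the correction, +2.6 kcal/mol, is zero-point energy and thermal enthalpy. Whatever the class, over 22,021 computed steps in which two molecules become one, the largest with 28 non-hydrogen atoms, around a median of +18.1 kcal/mol, four in five of the corrections lie from +16.1 kcal/mol to +19.7 kcal/mol; without a class to go by, the estimate is the electronic reaction energy plus 18.1 kcal/mol, give or take 2.0 kcal/mol. That count is mostly of cycloadditions, though, and a whole class of any kind can lie outside its margin, often at about 15 kcal/mol. The 34 steps counted for this class have their median correction at +15.9 kcal/mol, and four in five of the corrections lie between +14.8 kcal/mol and +16.7 kcal/mol; the step told here stands inside that range. The class's rule gives a further step's reaction energy in free energy as its electronic reaction energy plus 15.9 kcal/mol, give or take 1.1 kcal/mol (how far that range reaches from its median); the margins told here describe the correction's spread, not the reaction energy's accuracy. On this step the coarser rule gives -24.8 kcal/mol against -26.4 kcal/mol computed: 1.6 kcal/mol apart, inside the coarser rule's margin of 2.0 kcal/mol. With the class known, -42.9 kcal/mol plus 15.9 kcal/mol comes to -27.0 kcal/mol, which leaves 0.6 kcal/mol to the computed -26.4 kcal/mol, inside the class's margin of 1.1 kcal/mol; here the class's rule comes nearer.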